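I start where the forecaster started. It could see the structures, the bonds that change, the level and the medium. It could see no number from the calculation. I want the same view, and I take nothing else for now.

Here is the step as drawn: `CC(=O)[N-:2][N+:9](C)=[CH2:8].C/[CH:6]=[CH:3]\CC#N>>CC(=O)[N:2]1[N:9](C)[CH2:8][C@@H:6](C)[C@H:3]1CC#N`.

As drawn, from left to right, this step is a 1,3-dipolar cycloaddition of an azomethine imine to an alkene.

Partner A is `[CH2:8]=[N+:9](C)[N-:2]C(C)=O`, which bears N2, C8 and N9, and partner B is `C/[CH:6]=[CH:3]\CC#N`, which bears C3 and C6.

I read the drawing atom by atom. N9 carries a methyl group and the positive charge. C8 is a methylene end on N9. N2 carries the negative charge and the acetyl group. On the other molecule, C6 carries a methyl group and C3 carries the cyanomethyl group. Two bonds form: C8-C6 and N2-C3. C8-N9 drops to a single bond. C6-C3 drops to a single bond. The product has a five-membered ring.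

Now I follow the forecaster's thinking. The forecaster reasoned that the two ends of partner A would be unequal. It reasoned that a bare methylene on a positive nitrogen would be the soft and reactive end. The forecaster expected N2 to be a sluggish nucleophile because the acetyl group would pull its negative charge into the carbonyl. It expected C8-C6 to be the shorter of the two new contacts at the transition state, and it expected N2-C3 to stay longer.

Then the height of the barrier. The forecaster judged the alkene to be an unactivated partner, since neither group on it would polarize the double bond strongly. It reasoned that the entropic cost of bringing two molecules together would be paid in full in free energy. From those two points it guessed a value for the barrier.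

One more thing was left to guess, the look of the transition state. The forecaster reasoned that the reaction should be only moderately exergonic. It concluded that the transition state should lie roughly midway along the path.

Now I go to the calculation, and I take the path itself to begin with: the path runs in one stage. The transition state has the exo shape.

I look at the new bonds one at a time. The optimised structure has C8-C6 at 2.18 Å at the transition state. The forecast of 2.20 Å for C8-C6 was 0.02 Å too long, which counts as a hit.

Then comes N2-C3 at 2.31 Å. The forecast of 2.40 Å for N2-C3 was 0.09 Å too long, which counts as a hit.

Distances alone leave me short of a measure of progress, and I need one. Bond orders are Wiberg bond orders in the IAO basis and charges are IAO charges, at B3LYP-D3(BJ)/def2-SVP. The saddle point carries C8-C6 with a bond order of 0.37 at the transition state and N2-C3 with a bond order of 0.27. The two drawn double bonds stand at C8-N9 with a bond order of 1.39 and C6-C3 with a bond order of 1.53. Now I ask how far each new bond has come. C8-C6 has covered 38% of the way to its product bond order, and N2-C3 has covered 28% of the way to its product bond order. On average the two forming bonds stand at 33% of their change in bond order. The blind forecast that the transition state would be central does not hold: the transition state is early.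

I check the frontier orbitals next: the gap from the HOMO of partner A to the LUMO of partner B at B3LYP-D3(BJ)/def2-SVP, 5.8 eV, and the gap from the HOMO of partner B to the LUMO of partner A at B3LYP-D3(BJ)/def2-SVP, 5.7 eV, are about the same.

Energies are what remain. Unless something else is named, an energy here is a free energy (low modes after Grimme, 1 M) at PBE0-D3(BJ)/def2-TZVP on geometries from B3LYP-D3(BJ)/def2-SVP in the gas phase and a barrier is counted from the complex of the two partners. For the step as a whole, I note a -32.6 kcal/mol reaction energy at PBE0-D3(BJ)/def2-TZVP//B3LYP-D3(BJ)/def2-SVP in the gas phase, in free energy (low modes after Grimme, 1 M), between the minima at the two ends of the path.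

Last comes the climb. With the saddle point and the minima on both sides kept as optimised at B3LYP-D3(BJ)/def2-SVP, the barrier in free energy (low modes after Grimme, 1 M) above the complex of the two partners in the gas phase comes to 13.7 kcal/mol at B3LYP-D3(BJ)/def2-SVP, 19.3 kcal/mol at ωB97M-V/def2-TZVP, 18.9 kcal/mol at ωB97X-D/6-311+G(d,p), 19.8 kcal/mol at ωB97X-D/def2-TZVP and 15.1 kcal/mol at PBE0-D3(BJ)/def2-TZVP. The blind forecast of 22.0 kcal/mol for the barrier in free energy (low modes after Grimme, 1 M) above the complex of the two partners at PBE0-D3(BJ)/def2-TZVP//B3LYP-D3(BJ)/def2-SVP in the gas phase was 6.9 kcal/mol too high.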